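Start with the drawings, and trust nothing beyond them yet. `CO[C:2]1=[N:4][C@H:7](c2cccc(F)c2)[CH2:6]1` and `CO[C:2]1=[N:4][C@H:7](C2OCCO2)[CH2:6]1` each hold a four-membered ring of C2, N4, C7 and C6. C2 carries a methoxy group and a double bond to N4, and C6 is a methylene. What differs sits on C7: a 3-fluorophenyl group in the first, a dioxolanyl group in the second. The drawn products are the open chains `[CH2:6]=[C:2](/[N:4]=[CH:7]/c1cccc(F)c1)OC` and `[CH2:6]=[C:2](/[N:4]=[CH:7]/C1OCCO1)OC`. C6-C7 breaks, C6-C2 rises to a double bond, N4-C7 rises to a double bond, and C2-N4 drops to a single bond. The varied group stands directly on C7, an end of the bond that breaks.

What could a group in that position do to the barrier? The forecaster pictured C7 taking on partial radical and cationic character as it exchanged a sigma bond for a pi bond. It reasoned that the ring of the 3-fluorophenyl group could conjugate with the developing orbital at C7 and should stabilize the transition state. It judged the meta fluorine a mild inductive withdrawer that would leave this benefit in place. The forecaster argued that the dioxolanyl group would bring no pi system to C7 and that its oxygen atoms would draw electron density away. The forecaster expected the 3-fluorophenyl member to have the lower barrier, and it guessed a size for the gap.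

Barriers are counted from the reactant at its lowest located minimum; unless something else is named they are given in electronic energy, in the gas phase, at ωB97M-V/def2-TZVP//B3LYP-D3(BJ)/def2-SVP. The blind forecast that the 3-fluorophenyl member would have the lower barrier holds: the barrier in electronic energy above the reactant at its lowest located minimum at ωB97M-V/def2-TZVP//B3LYP-D3(BJ)/def2-SVP in the gas phase for the 3-fluorophenyl member, 34.2 kcal/mol, is lower than that for the 1,3-dioxolan-2-yl member, 41.4 kcal/mol. Now the gap. The blind forecast of 4.0 kcal/mol for the gap by which the 3-fluorophenyl member would lie below the other, both barriers taken in electronic energy above the reactant at its lowest located minimum at ωB97M-V/def2-TZVP//B3LYP-D3(BJ)/def2-SVP in the gas phase, came out 3.2 kcal/mol too small.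

Which statement, then, describes the change at C7 by itself? The barrier in electronic energy above the reactant at its lowest located minimum at ωB97M-V/def2-TZVP//B3LYP-D3(BJ)/def2-SVP in the gas phase of the 3-fluorophenyl member lies 7.2 kcal/mol below that of the 1,3-dioxolan-2-yl member.

What has to be known next is what each transition state looks like, and the bond to ask about is C6-C7, with the group on one of its ends. The bond orders are of Wiberg's kind, in the IAO basis and the charges are IAO charges, at B3LYP-D3(BJ)/def2-SVP. For the breaking bond and the two carbons at its ends, the two members are about the same in the C6-C7 distance, the charge on C6 and the charge on C7, all at the transition state. Where along the path does each saddle point stand? The transition state is central in both members.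

Then the other end of the step: what separates reactant from open chain in each member? The reaction energy in electronic energy between the separate, relaxed molecules of the two sides at ωB97M-V/def2-TZVP//B3LYP-D3(BJ)/def2-SVP in the gas phase for the 3-fluorophenyl member, 1.5 kcal/mol, is lower than that for the 1,3-dioxolan-2-yl member, 9.1 kcal/mol.

One question remains: how far does the barrier gap hang on the level used? The geometry's own level gives the pair once more. The barrier in electronic energy above the reactant at its lowest located minimum at B3LYP-D3(BJ)/def2-SVP in the gas phase for the 1,3-dioxolan-2-yl member, 38.1 kcal/mol, is higher than that for the 3-fluorophenyl member, 29.0 kcal/mol.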